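Which bonds have to be made and broken in `[BH3-:1][NH3+:6].COC(OC)/[CH:5]=[N:3]/C>>[BH2:1][NH2:6].COC(OC)[CH2:5][NH:3]C`?

The step drawn here, read from left to right, is a transfer of two hydrogens from an amine borane to an imine.

H6-N3 and H1-C5 have to form, and H6-N6 and B1-H1 have to break. Two bonds form and two break, and all four involve a hydrogen: H6 passes from N6 to N3, and H1 passes from B1 to C5. In the same step, C5-N3 drops to a single bond.

Which molecule gives up the two hydrogens? It is `[BH3-:1][NH3+:6]`, a boron and a nitrogen joined by a single bond and drawn with a formal negative charge on B1 and a formal positive charge on N6. B1 carries three hydrogens, H1 among them, and N6 carries three, H6 among them. The molecule holds no carbon atom.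

Which molecule takes them up? It is `C/[N:3]=[CH:5]/C(OC)OC`, an open-chain imine with no formal charge and no ring. N3 carries a methyl group and the double bond to C5. C5 carries one hydrogen and a carbon that bears two methoxy groups and a hydrogen of its own. Neither oxygen is a reacting atom.

What is new in the products? `C[NH:3][CH2:5]C(OC)OC` is a secondary amine: N3 now bears the former H6, and C5 now bears two hydrogens, the former H1 among them. In `[BH2:1][NH2:6]`, B1 and N6 are left with two hydrogens each, and the formal charges are gone.

Gas phase, electronic energies, barriers from the separated molecules; the geometries come from B3LYP-D3(BJ)/def2-SVP. This step's barrier reads 3.4 kcal/mol at B3LYP-D3(BJ)/def2-SVP and 12.0 kcal/mol at ωB97M-V/def2-TZVP, a move by +8.6 kcal/mol. For that change the class's median is +7.1 kcal/mol over 44 steps computed alike; eight of ten lie between +6.5 kcal/mol and +8.5 kcal/mol; this step lies over the upper end of that span. What to allow for on a next step of this class computed alike: 1.4 kcal/mol around the barrier at B3LYP-D3(BJ)/def2-SVP with the class's median added, as in eight of ten or more of these steps. Held against this step: the sum, 10.5 kcal/mol, lies 1.5 kcal/mol from the barrier at ωB97M-V/def2-TZVP, 12.0 kcal/mol: outside the allowance.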